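`Fc1cc(F)cc(-c2ccccc2[C:4]2=[CH:6][C:9](=[O:5])[C:1](=[O:8])[O:10]2)c1`

On the left stands a five-membered ring of four carbons and one oxygen, O10, and C4 of that ring carries a biaryl group: a benzene ring whose ortho carbon holds a phenyl ring with two fluorines, each meta to the link between the two rings. The reaction as drawn is `Fc1cc(F)cc(-c2ccccc2[C:4]2=[CH:6][C:9](=[O:5])[C:1](=[O:8])[O:10]2)c1>>Fc1cc(F)cc(-c2ccccc2[C:4]([CH:6]=[C:9]=[O:5])=[O:10])c1.[C-:1]#[O+:8]`. As drawn, from left to right, this step is a loss of carbon monoxide from a furan-2,3-dione to an alpha-oxoketene.

C4 bears that biaryl group, the ring oxygen O10 and a double bond to C6. C6 bears one hydrogen beside its two ring neighbours. Along the ring from C6, C9 is a ketone carbon with O5 on it, and C1 is a carbonyl carbon with O8 on it, tied to O10 as in a cyclic ester. C9 and C1 are thus two carbonyl carbons side by side, and C1 stands between C9 and O10. O10-C1 breaks and C1-C9 breaks. These are the two ring bonds on either side of C1. C1 leaves with O8 as carbon monoxide, `[C-:1]#[O+:8]`, and C1-O8 rises to a triple bond. No bond forms between atoms that were apart. The ring is gone in the open-chain product `[O:5]=[C:9]=[CH:6][C:4](=[O:10])c1ccccc1-c1cc(F)cc(F)c1`. O10-C4 rises to a double bond, and C4 is now a ketone carbon that keeps the biaryl group. C6-C4 drops to a single bond and C9-C6 rises to a double bond. C6 keeps its hydrogen, and C9, with O5 on it, ends the chain as the ketene unit.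

The geometries come from B3LYP-D3(BJ)/def2-SVP; the barriers, electronic energies in the gas phase, count from the reactant at its lowest located minimum. The barrier of this step: 28.7 kcal/mol at B3LYP-D3(BJ)/def2-SVP; 25.2 kcal/mol at B3LYP-D3(BJ)/def2-TZVP; the move, -3.5 kcal/mol. Of its class 219 steps are computed alike: for them that move has a median of -3.4 kcal/mol, and eight of ten lie between -4.3 kcal/mol and -2.9 kcal/mol: this step lies inside that span. In eight of ten or more of these steps the class's median, added to the barrier at B3LYP-D3(BJ)/def2-SVP, gave the barrier at B3LYP-D3(BJ)/def2-TZVP to within 0.9 kcal/mol: on a next step of the class computed alike allow for that much. This step's own sum, 25.3 kcal/mol, misses its barrier at B3LYP-D3(BJ)/def2-TZVP by 0.1 kcal/mol: within the allowance.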